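Notes to self on one step, as drawn: `C/[N+:5]([CH2-:1])=[CH:7]/[C:9](C)=O.C/[CH:3]=[CH:4]/C(F)(F)F>>C[N:5]1[CH2:1][C@@H:3](C)[C@H:4](C(F)(F)F)[C@@H:7]1[C:9](C)=O`. On seeing these structures the forecaster reasoned that the acetyl group would pull charge from C7 into the carbonyl. The forecaster reasoned that the larger share of nucleophilic character would then sit on C1.

The step drawn here, read from left to right, is a 1,3-dipolar cycloaddition of an azomethine ylide to an alkene. Partner A is `[CH2-:1]/[N+:5](C)=[CH:7]\[C:9](C)=O`, which bears C1, N5, C7 and C9, and partner B is `C/[CH:3]=[CH:4]/C(F)(F)F`, which bears C3 and C4.

Reading the drawing: C1 is the methylene end of the dipole, N5 is its middle atom, and C7 is its other end, with the acetyl group attached through C9. On the alkene, C3 carries a methyl group and C4 carries the trifluoromethyl group. Two bonds form, C7-C4 and C1-C3, and C4-C3 and N5-C7 each drop to a single bond. The drawn product holds a five-membered ring with one nitrogen in it.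

Back to the forecast. The forecaster argued that the trifluoromethyl group would make C3 the electrophilic carbon. The forecaster concluded that C1 and C3 would be the best electronic match. C1-C3 was expected to be the shorter forming bond at the transition state. The forecaster expected C7-C4 to stay clearly longer. The forecaster judged that the alkene would be only modestly activated. The forecaster reasoned that the stabilised dipole would cost energy to bend into shape. The forecaster judged that these two costs would set the height of the barrier above the complex of the partners. A strongly exothermic reaction with bonds still long at the saddle point should mean an early transition state, the forecaster concluded.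

Now the calculation, geometry to begin with. The path runs in one stage, and the optimised saddle point carries a single imaginary frequency of 326i cm-1.

Take the bond joining the acetyl-bearing carbon to the carbon with the trifluoromethyl group: the optimised structure has a C7-C4 distance of 2.57 Å at the transition state. The forecast of 2.48 Å for C7-C4 is 0.09 Å shorter than the calculated value and counts as a hit.

On the other side of the new ring, the same structure has a C1-C3 distance of 2.23 Å. The forecast of 2.12 Å for C1-C3 is 0.11 Å shorter than the calculated value and counts as a hit.

For scale, the path ends with a C7-C4 distance of 1.55 Å at the product end of the path and a C1-C3 distance of 1.53 Å. The imaginary mode splits its motion unevenly: of the stretching of the two forming bonds in the imaginary mode, C7-C4 makes up 25%, and of the stretching of the two forming bonds in the imaginary mode, C1-C3 makes up 75%.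

Charges are IAO charges and bond orders are Wiberg bond orders in the IAO basis, at B3LYP-D3(BJ)/def2-SVP. How far have the two new bonds come? The saddle point carries a bond order of 0.22 for C7-C4 at the transition state and a bond order of 0.35 for C1-C3. Elsewhere in the frame it shows a bond order of 1.54 for C4-C3, a bond order of 1.13 for C7-C9 and a bond order of 1.35 for C1-N5. As progress, C7-C4 stands at 23% of its change in bond order, and C1-C3 stands at 35% of its change in bond order. The two forming bonds have made 29% of their change in bond order on average, with a synchronicity of 0.80 at the transition state. The blind forecast that the transition state would be early holds: the transition state is early.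

Next, the orbitals and the flow of charge. The gap from the HOMO of partner B to the LUMO of partner A at B3LYP-D3(BJ)/def2-SVP, 6.6 eV, is larger than the gap from the HOMO of partner A to the LUMO of partner B at B3LYP-D3(BJ)/def2-SVP, 4.7 eV. Across the saddle point, partner A has given up 0.15 e of charge at the transition state, and partner B has taken up 0.15 e of charge at the transition state.

Energies come now. Here the level is ωB97M-V/def2-TZVP//B3LYP-D3(BJ)/def2-SVP in the gas phase, energies are told in electronic energy and a barrier is measured from the complex of the two partners, save where something else is named. Between the two ends, the path spans a reaction energy that comes to -45.2 kcal/mol between the minima at the two ends of the path, in electronic energy at ωB97M-V/def2-TZVP//B3LYP-D3(BJ)/def2-SVP in the gas phase.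

Pulling the saddle point apart into its two partners, the electronic distortion energy of partner A at B3LYP-D3(BJ)/def2-SVP in the gas phase, 10.3 kcal/mol, is smaller than that of partner B, 11.7 kcal/mol. Against those costs stands an electronic interaction energy of -19.9 kcal/mol between the two distorted partners at the transition state at B3LYP-D3(BJ)/def2-SVP in the gas phase.

The barrier closes these notes. The barrier in electronic energy above the complex of the two partners in the gas phase, always with the saddle point and the minima on both sides as optimised at B3LYP-D3(BJ)/def2-SVP, comes to 12.1 kcal/mol at B3LYP-D3(BJ)/def2-SVP, 15.9 kcal/mol at B3LYP/6-31G(d), 12.9 kcal/mol at M06-2X/6-311+G(d,p), 15.7 kcal/mol at ωB97X-D/def2-TZVP and 14.5 kcal/mol at ωB97M-V/def2-TZVP. The blind forecast of 14.0 kcal/mol for the barrier in electronic energy above the complex of the two partners at ωB97M-V/def2-TZVP//B3LYP-D3(BJ)/def2-SVP in the gas phase lies 0.5 kcal/mol under the calculated value and counts as a hit.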